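`O=C/[CH:8]=[CH:4]/C(F)(F)F.C[C:10](=[O:7])[O:3][OH:5]`

The forecaster thought of a peracid handing its end oxygen to a double bond. It reasoned that O5 would go to both alkene carbons in one motion, and that the hydroxyl hydrogen would swing over to the carbonyl oxygen of the departing acid.

How high should the barrier be? The forecaster reasoned that the aldehyde group and the trifluoromethyl group would both pull density out of the double bond. It reasoned that the peracid oxygen would act as an electrophile, so that the alkene's nucleophilicity should govern the barrier. A climb above the usual range for such oxygen transfers was therefore expected.

Where should the oxygen lean? The forecaster argued that C8 would hold the greater share of the alkene's highest occupied orbital, so that O5 should lean toward C8. It expected the hydrogen transfer to be partly advanced at the saddle point. The forecaster judged that the carbon-oxygen bonds would still be away from their final lengths while the peroxide bond would be stretched, and it guessed a central transition state.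

Now the structures as drawn. The whole step is `O=C/[CH:8]=[CH:4]/C(F)(F)F.C[C:10](=[O:7])[O:3][OH:5]>>O=C[C@@H:8]1[C@@H:4](C(F)(F)F)[O:5]1.C[C:10]([OH:7])=[O:3]`. In it, partner A is `O=C/[CH:8]=[CH:4]/C(F)(F)F`, which bears C4 and C8, and partner B is `C[C:10](=[O:7])[O:3][OH:5]`, which bears H5, O3, O5, O7 and C10. C8-O5 and C4-O5 form and close the three-membered ring of the product. H5-O7 forms, while O5-H5 and O5-O3 break.

What does the saddle point look like around the oxygen? The optimised structure, with the aldehyde carbonyl group s-trans to the reacting double bond, has C8-O5 at 2.27 Å at the transition state and C4-O5 at 1.78 Å. On that carbon-oxygen distance, the forecast of 1.90 Å for C8-O5 was 0.37 Å too short. Between the two contacts, C4-O5 at the transition state, 1.78 Å, is shorter than C8-O5, 2.27 Å. The guess that O5 would lean toward C8 therefore does not hold. The finished ring shows C8-O5 at 1.44 Å at the product end of the path and C4-O5 at 1.41 Å.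

Where is the hydrogen? In the calculation it appears with H5-O7 at 1.56 Å at the transition state and O5-H5 at 1.03 Å. The forecast of 1.45 Å for H5-O7 was 0.11 Å too short, which counts as a hit. The peroxide bond starts with O5-O3 at 1.43 Å at the reactant end of the path, and the saddle point has O5-O3 at 1.79 Å at the transition state.

How far have the bonds come? A convention is needed here: by bond order is meant the Wiberg bond order in the IAO basis, by charge the IAO charge, at B3LYP-D3(BJ)/def2-SVP. For the two ring bonds, C8-O5 stands at 26% of its change in bond order at the transition state, and C4-O5 stands at 51% of its change in bond order. For the peroxide bond, O5-O3 stands at 44% of its change in bond order. For the hydrogen, H5-O7 stands at 16% of its change in bond order, and O5-H5 stands at 15% of its change in bond order. Over all five, the several forming and breaking bonds have made 30% of their change in bond order on average. As to the place of the saddle point on the path, the blind forecast that the transition state would be central does not hold: the transition state is early.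

In what sequence do the bonds move? Along the path the bonds change in one stage. Within it, along the path C4-O5 and O5-O3 change together, and along the path C8-O5 lags behind C4-O5. For the hydrogen, along the path O5-O3 changes before H5-O7.

What does reaching this geometry cost each molecule? For the energies a convention comes in: what follows is electronic energy at ωB97M-V/def2-TZVP on geometries from B3LYP-D3(BJ)/def2-SVP in the gas phase wherever nothing else is named, with each barrier counted from the complex of the two partners. Split into its parts, the 4.7 kcal/mol of electronic energy to distort partner A, the 23.2 kcal/mol of electronic energy to distort partner B and the electronic interaction energy of -11.1 kcal/mol between them add up to the barrier of 16.8 kcal/mol in electronic energy above the separated molecules at B3LYP-D3(BJ)/def2-SVP in the gas phase.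

Where does the path end? Across the step the calculation gives a reaction energy in electronic energy between the minima at the two ends of the path at ωB97M-V/def2-TZVP//B3LYP-D3(BJ)/def2-SVP in the gas phase that comes to -50.6 kcal/mol.

How high is the climb from the complex? One functional yields a 25.4 kcal/mol barrier in electronic energy above the complex of the two partners at B3LYP-D3(BJ)/def2-TZVP//B3LYP-D3(BJ)/def2-SVP in the gas phase. Another yields a 38.2 kcal/mol barrier in electronic energy above the complex of the two partners at M06-2X/6-311+G(d,p)//B3LYP-D3(BJ)/def2-SVP in the gas phase. The reference treatment arrives at a 36.5 kcal/mol barrier in electronic energy above the complex of the two partners at ωB97M-V/def2-TZVP//B3LYP-D3(BJ)/def2-SVP in the gas phase. The blind forecast of 26.0 kcal/mol for the barrier in electronic energy above the complex of the two partners at ωB97M-V/def2-TZVP//B3LYP-D3(BJ)/def2-SVP in the gas phase was 10.5 kcal/mol too low.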